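`C[C:1]#[N+:4][CH-:3][C:8](C(F)(F)F)=[CH2:2]>>C[C:1]1=[N:4][CH:3]=[C:8](C(F)(F)F)[CH2:2]1`

`C[Si](C)(C)[C:8](=[CH2:2])[CH-:3][N+:4]#[C:1]C>>C[Si](C)(C)[C:8]1=[CH:3][N:4]=[C:1](C)[CH2:2]1`

As drawn, from left to right, either reaction is a 1,5-electrocyclisation of a C-vinyl nitrile ylide.

Same in both: a methyl group sits on C1, C1 is triple-bonded to N4, N4 is bonded to C3, C3 to C8, and C8 is double-bonded to the methylene end, C2. Each reactant is an open chain of these five atoms, with a formal plus on N4 and a formal minus on C3, which carries one hydrogen. The two chain ends join: C1-C2 forms, the one new bond, and no bond breaks as drawn. C1-N4 is triple in the reactant and double in the product. C8-C2 drops to a single bond. C3-C8 rises to a double bond. One thing differs, the group on C8: a trifluoromethyl group in the trifluoromethyl member, a trimethylsilyl group in the trimethylsilyl member. As drawn, C8 neither gains nor loses a bond, but its bonds to C2 and C3 both change order, and it stands right next to C2, one end of the new bond. Products: neutral five-membered rings containing one nitrogen, with C2 as the ring methylene, the methyl group on C1 and the varied group on C8.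

Each structure is the one optimised at B3LYP-D3(BJ)/def2-SVP, whatever the level of its energy; the barriers are given in electronic energy, in the gas phase; a barrier means, for both members, the height above the reactant at its lowest located minimum; two barriers that lie 1.0 kcal/mol or less apart count as too close to call.

For the trifluoromethyl member the barrier at B3LYP/def2-SVP is 14.4 kcal/mol, for the trimethylsilyl member it is 12.8 kcal/mol; between the two lies a gap of 1.6 kcal/mol, the trimethylsilyl member being the lower.

At B3LYP-D3(BJ)/def2-SVP the barrier is 13.6 kcal/mol for the trifluoromethyl member and 13.4 kcal/mol for the trimethylsilyl member; at 0.2 kcal/mol apart the two are too close to call.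

The change from B3LYP/def2-SVP to B3LYP-D3(BJ)/def2-SVP moves the trifluoromethyl member's barrier by -0.8 kcal/mol and the trimethylsilyl member's by +0.6 kcal/mol; taken as the trimethylsilyl member's barrier less the trifluoromethyl member's, the gap is -1.6 kcal/mol at B3LYP/def2-SVP and -0.2 kcal/mol at B3LYP-D3(BJ)/def2-SVP, a move of 1.4 kcal/mol.

Among 112 counted pairs that 98 reactions of the class form, 1.1 kcal/mol is the median size of a barrier's move and 0.4 kcal/mol that of a gap's; eight of ten gaps move by 0.8 kcal/mol or less; the order that is called at B3LYP/def2-SVP, in 61 pairs, stands at B3LYP-D3(BJ)/def2-SVP in 47, is turned round in none and is too close to call in 14; this pair is one of those counted.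

As for a further pair of this class, the gap at B3LYP/def2-SVP stands for the gap at B3LYP-D3(BJ)/def2-SVP, give or take 0.8 kcal/mol in eight cases of ten; a single barrier is another matter: its median move, 1.1 kcal/mol, is at least twice the gap's, 0.4 kcal/mol; these numbers leave aside how near either level comes to the truth.

This pair's gap moves by 1.4 kcal/mol, beyond the allowance of 0.8 kcal/mol; the order of the two is called at B3LYP/def2-SVP and too close to call at B3LYP-D3(BJ)/def2-SVP.

How often such an estimate holds was counted on some computed cases of the class; for further cases it may hold less often.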